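Let us name the bonds to be made and broken in `c1cc(-c2cc(C(=O)N[CH2:2][C@@H:7]([O:1][C:6](C)=[O:9])CN3Cc4ccccc4CC3)ccc2)ncc1>>[O:1]=[C:6](C)[OH:9].C(=O)(c1cc(-c2ccccn2)ccc1)N/[CH:2]=[CH:7]\CN1CCc2c(cccc2)C1`: O9-H2 forms, while O1-C7 and C2-H2 break.

The reaction is a loss of acetic acid from an acetate.

Now we look at what the named atoms carry. O1 is the single-bonded oxygen of the acetate, joining C6 to C7, and O9 is its carbonyl oxygen. C7 carries one hydrogen and a methylene group that runs to the nitrogen of a fused ring system. C2, the neighbour of C7, carries H2, a second hydrogen and the amide nitrogen. The carbonyl of that amide stands on a benzene ring with a pyridine ring attached. H2 sits on C2 and O1 on C7, so the two departing atoms stand on neighbouring carbons, and the hydrogen lands on O9, the other oxygen of the acetate. The drawn products show the rest of the bookkeeping: C6-O9 drops to a single bond, C6-O1 becomes a double bond, and C7-C2 turns into a double bond.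

So we have questions for the saddle point. How stretched is O1-C7? How far has H2 moved off C2, and how close does it stand to O9?

In the reactant we have O1-C7 of length 1.44 Å at the reactant end and C2-H2 at 1.09 Å at the reactant end of the path. The optimised structure of the saddle point has an O9-H2 length of 1.37 Å and O1-C7 at 2.08 Å and C2-H2 at 1.28 Å at the saddle point. For comparison, the acid has an O9-H2 length of 0.97 Å in the path's last minimum.

How much bonding do these distances carry? Here the Wiberg bond orders come from GFN2-xTB. For the two breaking bonds we find O1-C7 with a bond order of 0.27 at the transition state and C2-H2 with a bond order of 0.49. For the forming bond there is O9-H2 with a bond order of 0.31.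

What of the two bonds around C6, and of the link between C7 and C2? The acetate carbon shows C6-O9 with a bond order of 1.43 and C6-O1 with a bond order of 1.47. Between the two chain carbons stands C7-C2 with a bond order of 1.35.

We turn to the energy.

The origin of coordinates and energies is a neural network potential, OrbMol v2. The potential was built to copy ωB97M-V with def2-TZVPD. A small network taught on related steps at the potential's target DFT level corrected the electronic energies.

For all that comes next, the scale is gas-phase electronic energy, from the minimum on the reactant side.

How high is the saddle point? The calculation gives an activation barrier of 52.7 kcal/mol. And how do the two sides of the step compare? Setting reactant beside products, the computation gives a 1.2 kcal/mol reaction energy, from start to end of the path, the products lying together as one complex. The path started from one initial conformer. Electronic energies contain no zero-point energy, while a hydrogen moves in this step.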